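`CC/[CH:2]=[N+:5](/C)[CH2-:6].C/[CH:8]=[CH:4]/OC(F)(F)F`

We have two bonds to make, C2-C4 and C6-C8, and they belong to this reaction on the board: `CC/[CH:2]=[N+:5](/C)[CH2-:6].C/[CH:8]=[CH:4]/OC(F)(F)F>>CC[C@H:2]1[N:5](C)[CH2:6][C@H:8](C)[C@H:4]1OC(F)(F)F`. Nothing is drawn as cut outright. C2-N5 drops to a single bond, and C4-C8 drops to a single bond. The step drawn here, read from left to right, is a 1,3-dipolar cycloaddition of an azomethine ylide to an alkene.

Let us read the partners atom by atom, slowly. In `[CH2-:6]/[N+:5](C)=[CH:2]\CC` the carbon C2 carries an ethyl group and one hydrogen, N5 carries a methyl group and the formal positive charge, and C6 is a methylene end with the formal negative charge. In `C/[CH:8]=[CH:4]/OC(F)(F)F` the carbon C8 carries a methyl group, C4 carries the trifluoromethoxy group through its oxygen, and each of the two has one hydrogen. So C2 is to find C4, and C6 is to find C8. In `CC[C@@H:2]1[C@H:4](OC(F)(F)F)[C@@H:8](C)[CH2:6][N:5]1C` a ring of five atoms holds C2, N5, C6, C8 and C4, in that order around the ring. N5 is a neutral ring nitrogen there, still with its methyl group, and C4 still holds the trifluoromethoxy group. The ethyl group on C2 and the methyl group on C8 stay on the ring as well. The path we follow is endo, with the methyl group on C8 as the reference group.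

Before we walk along it, we fix our terms. Unless something else is named, barriers are counted from the complex of the two partners and given in electronic energy, in the gas phase, at B3LYP-D3(BJ)/def2-SVP. By bond order is meant the Wiberg bond order in the IAO basis, by charge the IAO charge.

Our eyes stay on two gaps, the one between C2 and C4 and the one between C6 and C8, the two places where new bonds are to appear. We begin the walk with those two gaps. The point at 2% of the stretch of the path in which the bonds change has an electronic energy at B3LYP-D3(BJ)/def2-SVP in the gas phase of 3.0 kcal/mol above the complex of the two partners, with 2.90 Å for C2-C4 (bond order 0.06), 2.92 Å for C6-C8 (0.07).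

Where does the transition state lie? The transition state is reached at 40% of the stretch of the path in which the bonds change. How high does it stand? The calculation gives a 5.8 kcal/mol barrier at B3LYP-D3(BJ)/def2-SVP in the gas phase, in electronic energy, above the complex of the two partners. Beside it stands a 7.7 kcal/mol barrier at ωB97M-V/def2-TZVP//B3LYP-D3(BJ)/def2-SVP in the gas phase, in electronic energy, above the complex of the two partners. How far has the making of C2-C4 and C6-C8 come at that saddle point? The two forming bonds have made 24% of their change in bond order at the transition state, on average: by that measure (under 40% early, over 60% late) it is early; where it lies on the way, in per cent of the stretch, is another measure. Along the path the bonds change in one stage.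

We then go on to C2-C4 and C6-C8 on the other side of the saddle point. The point at 74% of the stretch of the path in which the bonds change has an electronic energy at B3LYP-D3(BJ)/def2-SVP in the gas phase of 13.1 kcal/mol below the complex of the two partners, with 2.12 Å for C2-C4 (bond order 0.68), 1.92 Å for C6-C8 (0.78). The point at 74% of that stretch is not the path's end: its energy stands 45.4 kcal/mol above the minimum at the product end of the path. For the step as a whole the calculation has a -58.5 kcal/mol reaction energy at B3LYP-D3(BJ)/def2-SVP in the gas phase, in electronic energy, between the minima at the two ends of the path.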